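What could the forecaster see? It had the structures and the bonds that change, and it saw no number of the calculation. You now have the same view: `N(=C\c1cc([c:5](OC)[cH:2][cH:8]1)O)/Nc1ccc(cc1)F.[CH3:4]>>[C:5]1(OC)=C(O)C=C(/C=N/Nc2ccc(cc2)F)[CH:8][C@@H:2]1[CH3:4]`. The change drawn is an addition of a small carbon radical to a ring carbon of a six-membered aromatic ring. Read the labels with me. The methyl radical carries C4, and the ring carbon C2 carries a hydrogen. C2 has two ring neighbours: C5, which bears the methoxy group, and C8, which bears a hydrogen. In the product, C2-C4 forms and C2 bears the methyl group beside its hydrogen. C2-C8 becomes a single bond, and C5-C2 becomes a single bond too.

How would you reason from there with no computer? The forecaster reasoned that the ring would pay for the addition. It reasoned that the new sigma bond would repay part of that price. It expected the unpaired electron to spread over C8, C5 and the ring carbon para to C2. The forecaster judged the methyl radical nearly neutral in polarity and expected small polar effects from the ring substituents. The methoxy oxygen on C5 should give some stabilisation. The forecaster assumed that the hydrazone side chain could not conjugate directly with the radical. Dispersion attraction to the large ring system should also trim the energy of the transition state. The forecaster therefore expected a barrier slightly below that for addition to plain benzene. What about the geometry? The forecaster pictured an early transition state for an exothermic addition. It reasoned that the methyl carbon would stand well away from C2 there.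

Now to the calculation. One convention comes in here: values are gas-phase electronic energy, measured from the isolated molecules. A neural network potential named OrbMol v2 supplied both energies and geometries.

How high is the climb, then? The calculation returns a barrier that comes to 9.7 kcal/mol. The blind forecast of 7.5 kcal/mol for the barrier was 2.2 kcal/mol too low. Next comes a -13.9 kcal/mol reaction energy between the separate, relaxed molecules of the two sides. The path started from a single initial conformer.

Now turn to the geometry, and take the two ring bonds at C2. The optimised structures show C2-C8 of length 1.39 Å at the path's reactant end, with a C5-C2 separation of 1.39 Å in the path's first minimum. Then comes C2-C8 measuring 1.41 Å in the transition state, with a C5-C2 distance of 1.41 Å in the transition state. Then comes C2-C8 measuring 1.50 Å at the product end of the path, with C5-C2 at 1.49 Å at the path's product end. And the new bond, what does it look like? The optimised product has C2-C4 at 1.55 Å in the path's last minimum. Against that stands C2-C4 measuring 2.15 Å in the transition state. The forecast of 2.29 Å for C2-C4 lay 0.14 Å too long. The potential stands in for ωB97M-V/def2-TZVPD. The energy of the separated reactants was raised by four tenths of a kcal/mol, a shift fitted to DFT on related steps.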